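Start with the groups in `[CH2:4]=[N+:9]=[N-:6].C/[CH:5]=[CH:3]/C1CCCC1>>C[C@@H:5]1[N:6]=[N:9][CH2:4][C@H:3]1C1CCCC1`: the alkene carbon C3 carries a cyclopentyl ring, its neighbour C5 carries a methyl group, and the two groups sit trans across the double bond. The diazo carbon C4 has two hydrogens and no other group, and the end nitrogen N6 has no group on it at all. As drawn, from left to right, this step is a 1,3-dipolar cycloaddition of a diazo compound to an alkene. The bonds C4-C3 and N6-C5 form, C3-C5 drops to a single bond, and C4-N9 drops to a single bond as well. The product is a five-membered ring holding both nitrogens, `C[C@@H]1N=NC[C@H]1C1CCCC1`.

The forecaster judged the alkene unactivated. It reasoned that neither the methyl group nor the cyclopentyl ring would narrow the frontier-orbital gap appreciably. The barrier should then rest on the intrinsic reactivity of the diazo partner plus the cost of having a group on each alkene carbon. The forecaster thought the diazo partner small and fairly reactive. For these reasons the forecaster expected a barrier somewhat above that of a terminal alkene. The forecaster reasoned that two pi bonds would become two sigma bonds and that a nitrogen-nitrogen double bond would remain. The step should therefore be strongly exothermic. Eclipsing around the five-membered ring should trim that gain slightly.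

For the numbers that come next, unless the sentence names something else, read every energy as electronic energy at ωB97M-V/def2-TZVP on geometries from B3LYP-D3(BJ)/def2-SVP in the gas phase and every barrier as measured from the separated molecules. The calculation arrives at a barrier of 18.7 kcal/mol in electronic energy above the separated molecules at ωB97M-V/def2-TZVP//B3LYP-D3(BJ)/def2-SVP in the gas phase. On the height of this climb, the blind forecast of 13.0 kcal/mol for the barrier in electronic energy above the separated molecules at ωB97M-V/def2-TZVP//B3LYP-D3(BJ)/def2-SVP in the gas phase was 5.7 kcal/mol too low.

The count can also start from a second place. From there the climb comes out as a barrier of 22.5 kcal/mol in electronic energy above the complex of the two partners at ωB97M-V/def2-TZVP//B3LYP-D3(BJ)/def2-SVP in the gas phase. The two starting points can also be compared at the level that produced the geometries. Counted from the complex of the two partners the barrier in electronic energy at B3LYP-D3(BJ)/def2-SVP in the gas phase is 5.1 kcal/mol higher than counted from the separated molecules. One caution: in a basis of this size each partner borrows the other's basis functions once the two are close, which lowers the complex and the transition state by a few kcal/mol against the separated molecules (basis-set superposition).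

Now keep the atoms where they are and change the method. Keeping the structures of the saddle point and of the minima on both sides as B3LYP-D3(BJ)/def2-SVP gave them, the barrier in electronic energy above the separated molecules in the gas phase is 15.0 kcal/mol at B3LYP-D3(BJ)/def2-SVP, 13.3 kcal/mol at B3LYP-D3(BJ)/6-31G(d), 14.5 kcal/mol at PBE0-D3(BJ)/def2-SVP, 16.3 kcal/mol at PBE0-D3(BJ)/def2-TZVP and 18.7 kcal/mol at ωB97M-V/def2-TZVP. Each method can be set against the one that made the geometries. In the first pairing, from B3LYP-D3(BJ)/def2-SVP to B3LYP-D3(BJ)/6-31G(d)//B3LYP-D3(BJ)/def2-SVP the barrier, counted from the separated molecules, falls by 1.7 kcal/mol; both barriers are in electronic energy in the gas phase. In the second, from B3LYP-D3(BJ)/def2-SVP to PBE0-D3(BJ)/def2-SVP//B3LYP-D3(BJ)/def2-SVP the barrier, counted from the separated molecules, moves by 0.5 kcal/mol: the two values count as about the same; both barriers are in electronic energy in the gas phase. In the third, from B3LYP-D3(BJ)/def2-SVP to PBE0-D3(BJ)/def2-TZVP//B3LYP-D3(BJ)/def2-SVP the barrier, counted from the separated molecules, rises by 1.3 kcal/mol; both barriers are in electronic energy in the gas phase.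

Last comes the surrounding medium. The barrier, counted from the separated molecules, moves by 0.9 kcal/mol on the way from the gas phase into a conductor-like polarizable continuum model of acetonitrile, at B3LYP-D3(BJ)/def2-SVP, in electronic energy: the two values count as about the same, and the barrier, counted from the separated molecules, moves by 0.2 kcal/mol on the way from the gas phase into the SMD (solvation model based on density) continuum model of acetonitrile, at B3LYP-D3(BJ)/def2-SVP, in electronic energy: the two values count as about the same. The barrier, counted from the separated molecules, moves by 0.6 kcal/mol on the way from the gas phase into a conductor-like polarizable continuum model of toluene, at B3LYP-D3(BJ)/def2-SVP, in electronic energy: the two values count as about the same, and the barrier, counted from the separated molecules, moves by 0.1 kcal/mol on the way from the gas phase into the SMD (solvation model based on density) continuum model of toluene, at B3LYP-D3(BJ)/def2-SVP, in electronic energy: the two values count as about the same.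

That leaves the place where the step ends. The geometry method reports a reaction energy that comes to -28.8 kcal/mol in electronic energy between the minima at the two ends of the path at B3LYP-D3(BJ)/def2-SVP in the gas phase. The path shows a reaction energy that comes to -35.6 kcal/mol in electronic energy between the minima at the two ends of the path at ωB97M-V/def2-TZVP//B3LYP-D3(BJ)/def2-SVP in the gas phase. The two sides have a reaction energy that comes to -39.5 kcal/mol in electronic energy between the separate, relaxed molecules of the two sides at ωB97M-V/def2-TZVP//B3LYP-D3(BJ)/def2-SVP in the gas phase. The blind forecast of -39.0 kcal/mol for the reaction energy in electronic energy between the separate, relaxed molecules of the two sides at ωB97M-V/def2-TZVP//B3LYP-D3(BJ)/def2-SVP in the gas phase was 0.5 kcal/mol too high, which counts as a hit.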